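`C/[C:7](O)=[C:8](\C)[C:5](=[O:3])[NH:9]C`

Notes to self, straight from the drawing. C7 carries a methyl group and a hydroxyl group and is double-bonded to C8; C8 carries a methyl group and is joined to the carbonyl carbon C5; C5 bears O3 and N9; N9 carries one hydrogen and a methyl group: `C/[C:7](O)=[C:8](\C)[C:5](=[O:3])[NH:9]C>>C[C:7](O)([C:8](C)=[C:5]=[O:3])[NH:9]C`. Sorted by what happens to the bonds, this step stands with steps that start from one molecule, from two public data sets, recomputed at one level, in which likewise a carbon-nitrogen bond forms, a carbon-nitrogen bond breaks, a carbon-carbon single bond becomes a double bond and a carbon-carbon double bond becomes a single bond. Membership goes by the changing bonds and by which of them share an atom, not by what else the molecule bears; the largest member has 9 non-hydrogen atoms.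

The reactant is a secondary amide whose carbonyl carbon is attached directly to an enol, with the hydroxyl group on C7 as the enol oxygen. The product is an isomer of it, and the step has one molecule on each side. N9 is the atom that changes its carbon partner: N9-C5 breaks and N9-C7 is the new bond. C7-C8 drops to a single bond. C5-C8 rises to a double bond. What is new in the product is a ketene unit, with C8, C5 and O3 in a row joined by two adjacent double bonds, and a hemiaminal carbon at C7, which now bears the methyl group, the hydroxyl group, N9 and C8 through four single bonds. At the saddle point, four of the five labelled atoms form a ring, and the fifth lies outside it.

Measured from the minimum at the reactant end of the path, the two barriers share one level, B3LYP-D3(BJ)/def2-SVP in the gas phase, which also gave geometries and harmonic frequencies; in this class one molecule passes through the saddle point. The zero-point energy is the vibrational energy left at absolute zero; the saddle point's share less the starting point's is added to the electronic barrier. This step's barrier goes from 50.7 kcal/mol in electronic energy to 48.9 kcal/mol with zero-point energy: by -1.8 kcal/mol. Counted over 165 of the class's steps, the correction has a median of -1.8 kcal/mol; the middle four fifths reach from -2.9 kcal/mol to -1.1 kcal/mol; the step told here lies inside that range. With 1.8 kcal/mol taken off, the electronic barrier met the barrier with zero-point energy within 1.1 kcal/mol in at least four of five counted steps; the same serves for a further step of the class. 50.7 kcal/mol less 1.8 kcal/mol leaves 48.9 kcal/mol; computed: 48.9 kcal/mol; the gap, 0.0 kcal/mol, lies inside the margin.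

How often such an estimate holds was counted on some computed cases of the class; for further cases it may hold less often.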